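`CCOC(=O)/[C:6]([CH:11]=[CH2:7])=[CH:5]/[CH:10]=[CH:1]\[CH3:8]>>CCOC(=O)[C:6](=[CH:11]/[CH3:7])/[CH:5]=[CH:10]\[CH:1]=[CH2:8]`

`Fc1ccccc1/[C:6]([CH:11]=[CH2:7])=[CH:5]/[CH:10]=[CH:1]\[CH3:8]>>Fc1ccccc1[C:6](=[CH:11]/[CH3:7])/[CH:5]=[CH:10]\[CH:1]=[CH2:8]`

Each of the two reactions drawn here, read from left to right, is a [1,7]-sigmatropic hydrogen shift.

Same in both the ethoxycarbonyl member and the 2-fluorophenyl member: a chain of seven carbons, running C8, C1, C10, C5, C6, C11, C7. Each molecule is a conjugated triene with double bonds at C1-C10, C5-C6 and C11-C7. C8 is a methyl end and C7 a methylene end, and C1, C10, C5 and C11 each carry one hydrogen. H8 starts on C8 and ends up on C7, the far end of the chain: the H8-C8 bond breaks and the H8-C7 bond forms. Along the chain, C8-C1, C10-C5 and C6-C11 each rise to a double bond, while C1-C10, C5-C6 and C11-C7 each drop to a single bond.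

The one group that differs sits on C6. In the ethoxycarbonyl member it is bound through its carbonyl carbon. In the 2-fluorophenyl member it is bound through a ring carbon, with fluorine on the neighbouring ring carbon. C6 neither gains nor loses a bond to H8: C11 stands between C6 and C7, and C5, C10 and C1 stand between C6 and C8. Each product is again a conjugated triene, with a methylene end at C8, a methyl end at C7 and the group still on C6.

For either member a barrier is the height above the reactant at its lowest located minimum; gaps of 1.0 kcal/mol or less are left uncalled; every barrier below is an electronic energy at B3LYP-D3(BJ)/def2-SVP; the energies in both media rest on the geometries optimised in the gas phase. In the gas phase, the ethoxycarbonyl member has a barrier of 20.7 kcal/mol and the 2-fluorophenyl member one of 22.0 kcal/mol: the two lie 1.3 kcal/mol apart, and the ethoxycarbonyl member has the lower barrier. In a conductor-like polarizable continuum model of toluene the barrier is 20.9 kcal/mol for the ethoxycarbonyl member and 22.4 kcal/mol for the 2-fluorophenyl member, a gap of 1.5 kcal/mol with the ethoxycarbonyl member as the lower. The ethoxycarbonyl member's barrier moves by +0.2 kcal/mol from the gas phase to the conductor-like model of toluene, the 2-fluorophenyl member's by +0.4 kcal/mol; the gap between the two, counted as the 2-fluorophenyl member's barrier less the ethoxycarbonyl member's, changes from +1.3 kcal/mol to +1.5 kcal/mol, by 0.2 kcal/mol. Taking the counted pairs of the class together, 164 pairs of 66 reactions, barriers move by 0.3 kcal/mol in the median, gaps by 0.1 kcal/mol, each taken without its sign; in eight of ten pairs the gap moves by 0.3 kcal/mol at most; of the 102 pairs whose gap is called in the gas phase, the order is kept in the conductor-like model of toluene by 98, turned round by none and too close to call for 4; the count holds this pair too. When a further pair of the class is taken up, what the gap is in the gas phase serves as the estimate in the conductor-like model of toluene, and 0.3 kcal/mol is what eight of ten keep within; against a gap's 0.1 kcal/mol, a barrier's own median move is 0.3 kcal/mol: twice as much or more; these numbers leave aside how near the continuum model comes to the truth. Worked on this pair: a move of 0.2 kcal/mol, within the 0.3 kcal/mol that eight of ten keep; the order of the two holds, with the ethoxycarbonyl member the lower in the gas phase as in the conductor-like model of toluene.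

How often such an estimate holds was counted on some computed cases of the class; for further cases it may hold less often.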